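Two bonds have to be made in `C[N-:2][N+:1]#[C:4]C(F)(F)F.CCC[C:3](C)=[CH2:6]>>CCC[C@:3]1(C)[N:2](C)[N:1]=[C:4](C(F)(F)F)[CH2:6]1`: C4-C6 joins the carbon that carries the trifluoromethyl group to the methylene end of the alkene, and N2-C3 joins the nitrogen that carries the methyl group to the alkene carbon that bears a methyl and a propyl group. C6-C3 drops to a single bond. C4-N1 is drawn triple on the left and double on the right. On the left N2 has the formal negative charge and N1 the formal positive charge; on the right both formal charges are gone. C6 carries two hydrogens on both sides of the arrow, and C3 carries none. C4 is joined to C6 and N2 to C3, so a ring closes. This ring holds C3, N2, N1, C4 and C6, five atoms in all, and C3 becomes a stereocentre. N1 stands in it double-bonded to C4, which keeps its trifluoromethyl group, and N2 keeps its methyl group.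

The step drawn here, read from left to right, is a 1,3-dipolar cycloaddition of a nitrile imine to an alkene.

The course of this step comes from the calculation along its path. Unless the sentence names something else, read every energy as electronic energy at B3LYP-D3(BJ)/def2-SVP in the gas phase and every barrier as measured from the complex of the two partners. The charges are IAO charges and the bond orders are of Wiberg's kind, in the IAO basis. Reading along the path, the atoms to look at are the pair C4 and C6 and the pair N2 and C3. Once 2% of the stretch of the path in which the bonds change lies behind, the electronic energy at B3LYP-D3(BJ)/def2-SVP in the gas phase has come to 5.9 kcal/mol above the complex of the two partners; C4-C6 measures 2.63 Å (bond order 0.07), N2-C3 measures 2.83 Å (0.04).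

Where does the transition state lie? The transition state is reached at 23% of the stretch of the path in which the bonds change. How far have the two new bonds changed at that point? The two forming bonds have made 19% of their change in bond order at the transition state, on average: by that measure (under 40% early, over 60% late) it is early; where it lies on the way, in per cent of the stretch, is another measure. How high does the path climb? The calculation puts the climb at an 8.2 kcal/mol barrier above the complex of the two partners, in electronic energy at B3LYP-D3(BJ)/def2-SVP in the gas phase. Beside it stands a 10.6 kcal/mol barrier above the complex of the two partners, in electronic energy at ωB97M-V/def2-TZVP//B3LYP-D3(BJ)/def2-SVP in the gas phase.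

Do C4-C6 and N2-C3 change together, or one after the other? Along the path N2-C3 lags behind C4-C6. In figures, C4-C6 has made half of its change by 37% of the stretch of the path in which the bonds change, and N2-C3 has made half of its change by 58% of that stretch. The path runs in one stage.

C4-C6 and N2-C3 are again the bonds to look at. Once 75% of the stretch of the path in which the bonds change lies behind, the electronic energy at B3LYP-D3(BJ)/def2-SVP in the gas phase has come to 23.2 kcal/mol below the complex of the two partners; C4-C6 measures 1.55 Å (bond order 0.94), N2-C3 measures 2.06 Å (0.62). The path goes on beyond the point at 75% of that stretch: the energy there is still 40.5 kcal/mol above the minimum at the product end of the path. Computed for the whole step is a -63.7 kcal/mol reaction energy between the minima at the two ends of the path, in electronic energy at B3LYP-D3(BJ)/def2-SVP in the gas phase.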